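How do I read these two rearrangements off their drawings, and what does the calculation say about each of them?

Start from the drawings themselves: `C[C:10]#[C:11][N:4](C)[C:1](N)=O>>C[C:10](=[C:11]=[N:4]C)[C:1](N)=O` and `[H]/N=[C:8]1/[NH:3]C=N[CH2:9]1>>N=[C:8]1[NH2+:3][CH-]N=[CH:9]1`. In that order I call them the first reaction and the second reaction. We go through them one at a time, atom by atom, and then put them next to each other.

The first reaction starts from `C[C:10]#[C:11][N:4](C)[C:1](N)=O`. It is an open-chain urea. The carbonyl carbon C1 carries a doubly bonded oxygen, an amino group with two hydrogens, and the nitrogen N4. N4 has three partners: C1, a methyl group, and the alkyne carbon C11. C11 is triply bonded to C10, and C10 ends in a methyl group of its own. Follow the chain with a finger: C1, N4, C11, C10. Its two ends, C1 and C10, are unbonded in the reactant. Now the changes. C1-C10 forms, and N4-C1 breaks. The carbamoyl group, meaning C1 with its oxygen and its amino group, leaves the nitrogen and lands on the far alkyne carbon. N4-C11 rises to a double bond. C11-C10 is drawn as a triple bond in the reactant and as a double bond in the product. At the transition state the reacting atoms C1, N4, C11 and C10 form a ring of four atoms. The product `C[C:10](=[C:11]=[N:4]C)[C:1](N)=O` is a ketenimine: C10, C11 and N4 stand in a row joined by two double bonds. N4 keeps its methyl group. C10 now bears both its methyl group and the carbamoyl group, which has turned from a part of a urea into a primary amide on carbon. Every hydrogen stays on the atom that held it.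

All barriers here stand at ωB97M-V/def2-TZVP on geometries from B3LYP-D3(BJ)/def2-SVP in the gas phase; each barrier is counted from the minimum at the reactant end of the path. A frequency calculation at B3LYP-D3(BJ)/def2-SVP gives the zero-point and thermal terms; the temperature is 298.15 K. For the first reaction, in kcal/mol: 75.3 in electronic energy, 73.0 with zero-point energy, 72.7 as an enthalpy, 74.5 as a free energy (harmonic, 1 atm), 73.8 as a free energy (low modes after Grimme, 1 M).

The second reaction starts from `[H]/N=[C:8]1/[NH:3]C=N[CH2:9]1`. The molecule is a ring of five atoms: C8, N3, an unlabelled carbon, an unlabelled nitrogen, and C9. Outside the ring C8 bears an imino group, a doubly bonded nitrogen with one hydrogen. N3 carries one hydrogen and links C8 to the unlabelled carbon, which holds one hydrogen and is doubly bonded to the unlabelled nitrogen. That nitrogen is singly bonded to C9, a methylene carbon whose two hydrogens include H9, and C9 closes the ring back to C8. The changes are these: C9-H9 breaks, and N3-H9 forms. Both C9 and N3 are direct neighbours of C8, and H9 passes from one neighbour to the other. In the product `N=[C:8]1[NH2+:3][CH-]N=[CH:9]1` N3 holds two hydrogens and a formal positive charge. The unlabelled carbon next to it holds one hydrogen and a formal negative charge. The unlabelled nitrogen is now drawn singly bonded to that carbon and doubly bonded to C9, which is left with one hydrogen. The ring of five atoms and the imino group on C8 are drawn as they were. New in the product is a pair of opposite formal charges on two adjacent ring atoms.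

From electronic energy to free energy, the second reaction's barrier in kcal/mol reads 78.5 (electronic energy), 74.3 (zero-point energy added), 74.1 (enthalpy), 74.6 (free energy, harmonic, 1 atm), 74.6 (free energy, low modes after Grimme, 1 M).

Each drawing has one molecule left of the arrow and one molecule right of it.

A move of the standard state from 1 atm to 1 M changes neither free-energy barrier: one species goes in and one saddle point comes out in each reaction. What is left of the last step once the standard state is set aside, -0.7 in the first reaction and 0.0 kcal/mol in the second, is the low modes' treatment after Grimme.

Read off the two drawings, one or more of the bonds that form or break in the second reaction end at a hydrogen atom, in the first reaction none does; both start from one molecule and end as one. There is a likeness in the layout too. In each case something travels between a nitrogen and a carbon that share one atom between them: C1 goes from N4 to C10 across C11, and H9 goes from C9 to N3 across C8. The directions are opposite, nitrogen to carbon in the one and carbon to nitrogen in the other. Much else differs. The urea is an open chain, the other starting molecule is a ring. Oxygen appears in the urea alone; the ring compound is built of carbon, nitrogen and hydrogen. The ketenimine is drawn free of formal charges, the ring product with two.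

For the carbamoyl shift and the hydrogen shift, the calculation finds that zero-point energy shifts the second reaction's barrier by -4.2 and the first reaction's by -2.3 kcal/mol; 1.9 kcal/mol lies between the two steps, and the lower one is the second reaction's. Count the bonds to hydrogen off the drawings: two methyl groups and an amino group give eight in the urea. The ring compound has five, and C9-H9, the bond that breaks, is one of the five. Counted in the computed structures, the first reaction has eight modes above 2,500 cm-1 in the reactant and eight at the saddle point; the second has five and four; in both the first count equals the number of bonds to hydrogen atoms; in the second reaction one bond to hydrogen breaks, C9-H9, and one such mode is missing at the saddle point; in the first reaction none breaks and none is missing. As for what the bonds to hydrogen and everything else contribute, the first reaction's zero-point step has -0.6 from the modes above 2,500 cm-1 and -1.7 kcal/mol from all other modes together, the second's -4.2 and 0.0 kcal/mol: the part of the modes above 2,500 cm-1 is the lower in the second reaction, by 3.6 kcal/mol. In our pair of a carbamoyl shift and a hydrogen shift, the zero-point step is the lower where a hydrogen is among the atoms whose bonds form or break, as in 79 of 100 pairs of this kind. The modes above 2,500 cm-1 are the stretches of the bonds to hydrogen; in the second reaction the hydrogen whose bond breaks has no such stretch at the saddle point, and that stretch's zero-point energy comes off the barrier. Now to the carbamoyl group's move from nitrogen to carbon: the first reaction's zero-point step, -2.3 kcal/mol, lies between the first and the last tenth of the 2,894 reactions from one molecule with no hydrogen among the atoms whose bonds form or break, whose changing bonds close a ring of four: median -1.9, first and last tenth -3.3 and -0.8 kcal/mol. Then H9 and its way from carbon C9 to nitrogen N3: -4.2 kcal/mol is the second reaction's zero-point step; the 624 reactions from one molecule, where a hydrogen goes from carbon to nitrogen, have a median of -3.9, with the first tenth at -4.9 and the last at -3.1 kcal/mol: it lies between the two tenths. Place the urea's rearrangement beside the ring compound's once again: the second reaction's barrier is the higher by 3.2 kcal/mol in electronic energy; in free energy (low modes after Grimme, 1 M) no more than 1.0 kcal/mol lies between the two.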